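I start with what is drawn. The dipole is `C=CC[N+:8](=[CH2:2])[O-:1]`. Its nitrogen N8 bears an allyl group, a formal positive charge, the oxide O1 and an unsubstituted methylene end, C2. The partner is `[CH:6]#[C:5]C`. Its triple bond runs from C5, which bears a methyl group, to C6, which bears only a hydrogen. The product `C=CCN1CC=C(C)O1` is a five-membered ring.

Which bonds must change? C2-C6 forms. O1-C5 forms. C2-N8 drops to a single bond. The triple bond of the alkyne is left as a double bond inside the ring. The whole step is `C=CC[N+:8](=[CH2:2])[O-:1].C[C:5]#[CH:6]>>C=CC[N:8]1[CH2:2][CH:6]=[C:5](C)[O:1]1`.

How high is the climb? The forecaster reasoned that both partners carry no activating group. It reasoned that bending a linear alkyne toward the geometry of the saddle point should cost energy. The methyl group on C5 was expected to make the alkyne a poorer partner. From that the forecaster concluded that the barrier should lie a little above that of an activated alkene.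

How much energy comes out? The forecaster reasoned that two pi bonds would be traded for two sigma bonds. It thought the weak nitrogen-oxygen bond of the ring should temper the release. The forecaster judged that the alkene kept in the ring should leave the reaction strongly downhill.

Now I need an energy, and I fix my convention: energies are given in electronic energy at ωB97M-V/def2-TZVP//B3LYP-D3(BJ)/def2-SVP in the gas phase, unless something else is named, and a barrier is counted from the separated molecules.

For this saddle point I get a barrier in electronic energy above the separated molecules at ωB97M-V/def2-TZVP//B3LYP-D3(BJ)/def2-SVP in the gas phase that comes to 12.3 kcal/mol. On the height of the climb, the blind forecast of 15.0 kcal/mol for the barrier in electronic energy above the separated molecules at ωB97M-V/def2-TZVP//B3LYP-D3(BJ)/def2-SVP in the gas phase lies 2.7 kcal/mol over the calculated value. For the whole step the calculation has a reaction energy in electronic energy between the separate, relaxed molecules of the two sides at ωB97M-V/def2-TZVP//B3LYP-D3(BJ)/def2-SVP in the gas phase that comes to -52.6 kcal/mol. The blind forecast of -42.0 kcal/mol for the reaction energy in electronic energy between the separate, relaxed molecules of the two sides at ωB97M-V/def2-TZVP//B3LYP-D3(BJ)/def2-SVP in the gas phase lies 10.6 kcal/mol over the calculated value.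

From where do I count? There is a second starting point to try. With it I find a barrier in electronic energy above the complex of the two partners at ωB97M-V/def2-TZVP//B3LYP-D3(BJ)/def2-SVP in the gas phase that comes to 17.0 kcal/mol. At the level of the geometry itself, counted from the complex of the two partners the barrier in electronic energy at B3LYP-D3(BJ)/def2-SVP in the gas phase is 6.8 kcal/mol higher than counted from the separated molecules. One caution: in a basis of this size each partner borrows the other's basis functions once the two are close, which lowers the complex and the transition state by a few kcal/mol against the separated molecules (basis-set superposition).

Next, the level of theory. The geometries stay fixed and only the energy is evaluated again: keeping the structures of the saddle point and of the minima on both sides as B3LYP-D3(BJ)/def2-SVP gave them, the barrier in electronic energy above the separated molecules in the gas phase is 7.7 kcal/mol at B3LYP-D3(BJ)/def2-SVP, 6.7 kcal/mol at B3LYP-D3(BJ)/6-31G(d), 11.8 kcal/mol at B3LYP-D3(BJ)/def2-TZVP and 12.3 kcal/mol at ωB97M-V/def2-TZVP. Against the geometry's own level, going from B3LYP-D3(BJ)/def2-SVP to B3LYP-D3(BJ)/def2-TZVP//B3LYP-D3(BJ)/def2-SVP, in electronic energy in the gas phase, raises the barrier, counted from the separated molecules, by 4.1 kcal/mol.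

The medium comes at the end. For toluene, going from the gas phase to a conductor-like polarizable continuum model of toluene at B3LYP-D3(BJ)/def2-SVP, in electronic energy, raises the barrier, counted from the separated molecules, by 2.1 kcal/mol. With the other model of toluene, going from the gas phase to the SMD (solvation model based on density) continuum model of toluene at B3LYP-D3(BJ)/def2-SVP, in electronic energy, raises the barrier, counted from the separated molecules, by 1.7 kcal/mol. For acetonitrile, going from the gas phase to a conductor-like polarizable continuum model of acetonitrile at B3LYP-D3(BJ)/def2-SVP, in electronic energy, raises the barrier, counted from the separated molecules, by 3.9 kcal/mol. In the second acetonitrile model, going from the gas phase to the SMD (solvation model based on density) continuum model of acetonitrile at B3LYP-D3(BJ)/def2-SVP, in electronic energy, raises the barrier, counted from the separated molecules, by 3.3 kcal/mol.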